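I begin with the bonds in `C[C:9]#[N+:1][CH-:2]/[C:6](C)=[N:5]/c1ccoc1>>C[c:9]1[n:1][cH:2][c:6](C)[n:5]1-c1ccoc1`. One bond has to be made: C9-N5 forms. Nothing drawn on the left breaks outright. The other changes are changes of bond type. C6-N5 drops to a single bond. C2-C6 rises to a double bond. C9-N1 is drawn triple on the left, and on the right it is a ring bond.

I check the atoms. The chain runs C9, N1, C2, C6, N5. C9 carries a methyl group, and so does C6. N5 carries the furan ring, and that ring stays untouched as drawn. On the left, N1 has a formal plus charge and C2 a formal minus charge. The right side carries no formal charges. The new bond joins the two ends of the chain, so a five-membered ring closes. C2 keeps its hydrogen.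

The step drawn here, read from left to right, is a ring closure of a C-imidoyl nitrile ylide to an imidazole.

Three things are open for me. How high is the barrier of this closure? Does that number stay put when the level of theory changes on the same geometries? Where does the step end? I take them in that order.

I need a convention before any energy. The level is ωB97M-V/def2-TZVP//B3LYP-D3(BJ)/def2-SVP in the gas phase and the energies are given in electronic energy, unless something else is named; a barrier is counted from the minimum at the reactant end of the path. The climb to the saddle point is a barrier in electronic energy above the minimum at the reactant end of the path at ωB97M-V/def2-TZVP//B3LYP-D3(BJ)/def2-SVP in the gas phase that comes to 0.9 kcal/mol.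

That is one figure for one saddle point. Now I keep the geometries fixed and swap only the level. Keeping the structures of the saddle point and of the minima on both sides as B3LYP-D3(BJ)/def2-SVP gave them, the barrier in electronic energy above the minimum at the reactant end of the path in the gas phase is 1.4 kcal/mol at B3LYP-D3(BJ)/def2-SVP, 1.8 kcal/mol at B3LYP-D3(BJ)/def2-TZVP, 1.9 kcal/mol at M06-2X/6-31G(d), 2.3 kcal/mol at M06-2X/def2-TZVP and 0.9 kcal/mol at ωB97M-V/def2-TZVP. I now take each level against the one that made the geometries. Set against B3LYP-D3(BJ)/def2-SVP, B3LYP-D3(BJ)/def2-TZVP//B3LYP-D3(BJ)/def2-SVP moves the barrier, counted from the minimum at the reactant end of the path, by 0.4 kcal/mol, which counts as about the same, both in electronic energy in the gas phase. Next, set against B3LYP-D3(BJ)/def2-SVP, M06-2X/6-31G(d)//B3LYP-D3(BJ)/def2-SVP moves the barrier, counted from the minimum at the reactant end of the path, by 0.5 kcal/mol, which counts as about the same, both in electronic energy in the gas phase. Finally, set against B3LYP-D3(BJ)/def2-SVP, M06-2X/def2-TZVP//B3LYP-D3(BJ)/def2-SVP moves the barrier, counted from the minimum at the reactant end of the path, by 0.9 kcal/mol, which counts as about the same, both in electronic energy in the gas phase.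

That leaves the end of the path. The step shows a reaction energy in electronic energy between the minima at the two ends of the path at B3LYP-D3(BJ)/def2-SVP in the gas phase that comes to -56.6 kcal/mol. The ring closure has a reaction energy in electronic energy between the minima at the two ends of the path at ωB97M-V/def2-TZVP//B3LYP-D3(BJ)/def2-SVP in the gas phase that comes to -65.0 kcal/mol.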